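`O=c1o[cH:9][cH:3][cH:5][cH:8]1.C1CC1[CH:1]=[CH2:4]`

C8-C1 and C9-C4 have to be made in `O=c1o[cH:9][cH:3][cH:5][cH:8]1.C1CC1[CH:1]=[CH2:4]>>O=C1O[C@@H:9]2[CH:3]=[CH:5][C@H:8]1[C@@H:1](C1CC1)[CH2:4]2`, but what gets broken, and what does each side of the step look like?

The step drawn here, read from left to right, is a Diels-Alder reaction of a 2-pyrone with an alkene.

On the left stand two molecules. The ring molecule `O=c1[cH:8][cH:5][cH:3][cH:9]o1` is built from a ring oxygen, a carbonyl carbon and the ring carbons C9, C3, C5 and C8 in that sequence. C9 is bonded to the ring oxygen and C8 to the carbonyl carbon, and each carries one hydrogen. The alkene `[CH2:4]=[CH:1]C1CC1` has its double bond between C1 and C4: C1 bears a cyclopropyl group and one hydrogen, and C4 is a methylene end. On the right stands one molecule, `O=C1O[C@@H:9]2[CH:3]=[CH:5][C@H:8]1[C@@H:1](C1CC1)[CH2:4]2`. C8-C1 forms between the ring carbon next to the carbonyl carbon and the alkene carbon with the cyclopropyl group. C9-C4 forms between the ring carbon next to the ring oxygen and the methylene end. No bond is lost outright; the other drawn changes are changes of bond order. C1-C4 drops to a single bond. C8-C5 and C3-C9 drop to single bonds, and C5-C3 rises to a double bond. In the product C8 and C9 are bridgeheads joined by three bridges of two atoms each: C1 with C4, C5 with C3, and the ring oxygen with the carbonyl carbon. C8, C9 and C1 are drawn as stereocentres.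

Geometries, harmonic frequencies and energies are all computed at B3LYP-D3(BJ)/def2-SVP in the gas phase; each reaction energy is the difference between the separate, relaxed molecules of the two sides: what the product side has, less what the reactant side has; in this class two molecules become one; each species counts as an ideal gas at 1 atm, 298.15 K. The electronic reaction energy of this step, -25.6 kcal/mol, becomes -7.0 kcal/mol in free energy: the correction amounts to +18.6 kcal/mol. Two molecules end as one, so free motion has turned into vibration: the entropy term alone comes to +15.0 kcal/mol; zero-point energy and thermal enthalpy make up the other +3.6 kcal/mol of the correction. Taking every class together, over 22,021 computed steps in which two molecules become one, none larger than 28 non-hydrogen atoms, +18.1 kcal/mol is the median correction, and from +16.1 kcal/mol to +19.7 kcal/mol lie four in five; without a class to go by, the estimate is the electronic reaction energy plus 18.1 kcal/mol, give or take 2.0 kcal/mol. The margin is too narrow for some kinds of joining, though, whose correction is only about 15 kcal/mol. Narrowed to this class (317 counted steps) the median correction is +18.8 kcal/mol and four in five fall between +18.1 kcal/mol and +19.5 kcal/mol; this step lies inside that range. On a further step of the class the estimate of the reaction energy in free energy is its electronic reaction energy plus 18.8 kcal/mol, give or take 0.7 kcal/mol (how far that range reaches from its median); the two margins come from how far the corrections scatter; the error of the level itself is in neither. On this step the coarser rule gives -7.5 kcal/mol against -7.0 kcal/mol computed: 0.5 kcal/mol apart, inside the coarser rule's margin of 2.0 kcal/mol. The class's rule yields -25.6 kcal/mol plus 18.8 kcal/mol, that is -6.8 kcal/mol, and leaves 0.2 kcal/mol to the computed -7.0 kcal/mol: inside the class's margin of 0.7 kcal/mol; the nearer estimate is the class's.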